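Let us put the reactant on the board, `C[C:6](N)([C:3](=O)O)[CH2:2][O:4]N`, and read what sits where. C6 is a fully substituted carbon: it carries a methyl group, an amino group, the carboxyl carbon C3 and the methylene carbon C2. C2 in turn carries the oxygen O4, and O4 bears a terminal amino group of its own. The product is `C[C:6](N)([O:4]N)[CH2:2][C:3](=O)O`. Comparing the two drawings, the carboxyl group and the aminooxy group have traded places across the link between C6 and C2. C6-C3 breaks and C2-O4 breaks. C2-C3 forms and C6-O4 forms. The reacting atoms C6, C3, C2 and O4 make up a ring of four atoms at the transition state.

What would somebody say who has only these drawings? The forecaster reasoned that two groups passing each other across one carbon-carbon link, with no catalyst to help, should cost a great deal of energy. It reasoned that the carboxyl and amino groups would give the saddle point only limited help, so that the barrier would stay large. The forecaster thought that O4 would bridge readily thanks to its lone pairs and its comparatively weak link to C2. It reasoned that the amino group on C6 could support positive character there, so the oxygen was expected to reach C6 while the carboxyl carbon was still attached. The carboxyl shift would then come as a second phase, and the forecaster pictured a path in two stages over one saddle point. With one transfer advanced and the other hardly started, the saddle point was expected to sit midway between the two ends.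

Now we walk the path. Two conventions come with us: bond orders are Wiberg bond orders in the IAO basis, and barriers are counted from the minimum at the reactant end of the path; unless something else is named they are given in electronic energy, in the gas phase, at B3LYP-D3(BJ)/def2-SVP.

We start at the reactant end and look at the four atoms of the ring, asking in particular how the carboxyl carbon stands toward C6 and how O4 stands toward C2. In the calculation, 2% into the stretch of the path in which the bonds change, the electronic energy at B3LYP-D3(BJ)/def2-SVP in the gas phase stands at 22.3 kcal/mol above the minimum at the reactant end of the path; C2-C3 is 2.51 Å long (bond order 0.01), C6-O4 is 2.51 Å long (0.04), C6-C3 is 1.88 Å long (0.73), C2-O4 is 1.41 Å long (0.96).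

Where along this stretch is the top? The computed path says that the transition state lies at 42% of the stretch of the path in which the bonds change. On its character, the blind forecast that the transition state would be central holds: judged by how far the bond changes have come, the transition state is central.

How high is that top? The climb comes out as a 74.6 kcal/mol barrier in electronic energy above the minimum at the reactant end of the path at B3LYP-D3(BJ)/def2-SVP in the gas phase. A single-point energy on the same geometry gives an 80.5 kcal/mol barrier in electronic energy above the minimum at the reactant end of the path at ωB97M-V/def2-TZVP//B3LYP-D3(BJ)/def2-SVP in the gas phase. Set against the path's own number, the blind forecast of 62.0 kcal/mol for the barrier in electronic energy above the minimum at the reactant end of the path at B3LYP-D3(BJ)/def2-SVP in the gas phase lies 12.6 kcal/mol under the calculated value.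

Next we ask which of the two bonds at C6 moves when. For the breaking one, C6-C3 is half changed at 24% of the stretch of the path in which the bonds change, and for the forming one, C6-O4 is half changed at 72% of that stretch. The blind forecast that C6-O4 would change before C6-C3 along the path does not hold: along the path C6-O4 lags behind C6-C3. The same question can be put to each migrating group separately: for the carboxyl carbon, along the path C2-C3 lags behind C6-C3, and for the oxygen, along the path C6-O4 lags behind C2-O4.

Does the profile break into separate phases? Regarding its form, the blind forecast that the path would run in two stages does not hold: the path has a single stage.

Finally we go to the product end and look at the same four contacts once more, with an eye on how O4 has settled on C6 and how C3 has settled on C2. There, 98% into the stretch of the path in which the bonds change, the electronic energy at B3LYP-D3(BJ)/def2-SVP in the gas phase stands at 4.4 kcal/mol above the minimum at the reactant end of the path; C2-C3 is 1.50 Å long (bond order 0.96), C6-O4 is 1.73 Å long (0.69), C6-C3 is 2.55 Å long (0.01), C2-O4 is 2.38 Å long (0.02).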